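Which bonds are made and broken in `COC(C)(C)[C:5]#[CH:9].C[BH:3]C>>COC(C)(C)[C:5](=[CH2:9])[B:3](C)C`, and what stands at the reacting atoms on each side?

C5-B3 and C9-H3 have to be made, and B3-H3 has to be broken. As drawn, from left to right, this step is a hydroboration of an alkyne by a free monomeric borane, boron and hydrogen adding to one side over four centres.

Two molecules stand on the left. The alkyne `[CH:9]#[C:5]C(C)(C)OC` has its triple bond between C5 and C9. C9 is the terminal carbon of that bond and carries one hydrogen. C5 is bonded to a carbon that bears two methyl groups and a methoxy group. The borane `C[BH:3]C` has B3 bonded to two methyl groups and to H3.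

One molecule stands on the right, the alkene `[CH2:9]=[C:5]([B:3](C)C)C(C)(C)OC`, and every atom of the two reactants is in it. C5-C9 is a double bond there. B3 and H3 stand on different carbons of that bond: B3 on C5, the former H3 on C9. C5 has three neighbours on this side: B3, C9 and the carbon with the methoxy group. C9 is a methylene end, with the former H3 and its original hydrogen. B3 has three carbon neighbours, C5 and two methyl carbons, and no hydrogen.

One set of geometries, optimised at B3LYP-D3(BJ)/def2-SVP, serves both levels; reaction energies are differences between the separate, relaxed molecules of the two sides; electronic energies in the gas phase are used throughout. From B3LYP-D3(BJ)/def2-SVP to B3LYP-D3(BJ)/def2-TZVP this step's reaction energy goes from -52.2 kcal/mol to -46.9 kcal/mol; that is a shift of +5.3 kcal/mol. Over 104 counted steps of this class, the same change of level shifts the reaction energy by +4.4 kcal/mol in the median, by +4.0 kcal/mol to +5.3 kcal/mol in eight of ten; this step, one of those counted, lies at the upper end of that span. With a further step of this class in hand, the estimate of the reaction energy at B3LYP-D3(BJ)/def2-TZVP is the value at B3LYP-D3(BJ)/def2-SVP plus 4.4 kcal/mol, with a margin of 0.9 kcal/mol, that span's farthest reach from its median; what the margin covers is the shift's spread among the counted steps, not the error of either level. For this step the rule yields -52.2 kcal/mol plus 4.4 kcal/mol, that is -47.8 kcal/mol; at B3LYP-D3(BJ)/def2-TZVP the calculation gives -46.9 kcal/mol, a gap of 0.9 kcal/mol, inside the margin.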